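Take the drawing first, and look at what sits on and next to the reacting atoms: `C[Si](C)(C)O[C:9]1=[CH:8][C:5](=O)[C@H:2]1Cl>>C[Si](C)(C)O/[C:9]([CH:8]=[C:5]=O)=[CH:2]/Cl`. The step drawn here, read from left to right, is an electrocyclic ring opening of a cyclobutenone to a vinylketene.

What does the reactant carry? Its ring holds four carbons: C2, C5, C8 and C9. C9 bears a trimethylsilyloxy group, attached through oxygen, and a double bond joins it to C8, which bears one hydrogen. C5 is the carbonyl carbon of the ring, and it stands between C8 and C2. C2 is the one saturated ring carbon, a stereocentre as drawn, and it bears a chlorine and a hydrogen. You can see that the chlorine-bearing carbon has two neighbours in the ring: the carbonyl carbon on one side and the carbon with the trimethylsilyloxy group on the other.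

Which bond goes? C5-C2 breaks, and no new bond forms in its place, so the four-membered ring of the reactant gives way to an open chain. And the bonds that remain? C5-C8 rises to a double bond. C5 keeps its oxygen, and that makes it the ketene carbon, with a double bond on each side and no further group. C9-C2 rises to a double bond, and C8-C9 drops to a single bond. C8 now links the ketene unit to an alkene whose one end, C9, bears the trimethylsilyloxy group and whose other end, C2, bears the chlorine and the hydrogen. As drawn, the chlorine and the oxygen on C9 stand on opposite sides of C9-C2.

In this class one molecule passes through the saddle point; level, geometries and harmonic frequencies: B3LYP-D3(BJ)/def2-SVP, gas phase; both barriers count from the reactant at its lowest located minimum. Added here is the change in zero-point energy, the energy that a molecule's vibrations keep even at absolute zero. A correction of -1.9 kcal/mol leads from 32.9 kcal/mol in electronic energy to 31.0 kcal/mol with zero-point energy. Four in five of 606 counted reactions of the class show a correction from -1.9 kcal/mol to -1.5 kcal/mol, median -1.7 kcal/mol. What to try on a further reaction of the class: take off 1.7 kcal/mol, allow a margin of 0.2 kcal/mol; at least four cases in five stayed inside that. Here: 32.9 kcal/mol less 1.7 kcal/mol leaves 31.2 kcal/mol, against 31.0 kcal/mol computed: 0.2 kcal/mol apart, inside the margin.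

How often such an estimate holds was counted on some computed cases of the class; for further cases it may hold less often.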